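Which bonds change in the step `COC(=O)C[C@@:3]1(C)[CH2:5][C:7](=O)[O:6]1>>COC(=O)C[C:3](C)=[CH2:5].O=[C:7]=[O:6]`, what stands at its reacting atoms, and where does this step stand in its class?

As drawn, from left to right, this step is a loss of carbon dioxide from a beta-lactone ([2+2] cycloreversion to an alkene).

C5-C7 and C3-O6 have to break, and no pair of atoms that stands apart in the reactant is joined on the product side. What is new there are two double bonds: C5-C3 rises to a double bond, and O6-C7 rises to a double bond. The reactant is a lactone with a four-membered ring of three carbons and one oxygen. Its ring runs from C3 through C5 and C7 to O6 and back to C3. C7 is the carbonyl carbon, and its carbonyl oxygen stands outside the ring. C5 is a methylene carbon. C3 carries a methyl group and a methylene group that leads to a methyl ester, so with O6 and C5 it bears four different groups and is a stereocentre as drawn. One product is a methyl ester with an alkene in its chain: C5 is the methylene end of that alkene, and C3 is no stereocentre there. The other product is carbon dioxide, in which C7 is doubly bonded to O6 and to the former carbonyl oxygen.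

Reaction energies are differences between the separate, relaxed molecules of the two sides; one set of geometries, optimised at B3LYP-D3(BJ)/def2-SVP, serves both levels; all energies are electronic energies in the gas phase.

At B3LYP/def2-SVP this step's reaction energy is -9.6 kcal/mol; at B3LYP-D3(BJ)/def2-SVP it is -5.5 kcal/mol: the reaction energy shifts by +4.1 kcal/mol.

For this class (172 counted steps), the same change of level shifts the reaction energy by +4.2 kcal/mol in the median, by +3.4 kcal/mol to +4.8 kcal/mol in eight of ten; among those counted, this step lies inside that span.

As to a further step of the class, add 4.2 kcal/mol to the value at B3LYP/def2-SVP, and the result estimates its reaction energy at B3LYP-D3(BJ)/def2-SVP, give or take 0.8 kcal/mol, that span's farthest reach from its median; what the margin covers is the shift's spread among the counted steps, not the error of either level.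

Applied to this step, the rule turns -9.6 kcal/mol into -5.4 kcal/mol (plus 4.2 kcal/mol), against -5.5 kcal/mol at B3LYP-D3(BJ)/def2-SVP; the difference, 0.1 kcal/mol, is inside the margin.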